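How high is the barrier for this step, and where along the path does its transition state sit?

Start with what the forecaster could see and what it could not: it had the structures, the bonds that change, the level and the medium, and it saw no number of the calculation. Here is the reaction as drawn: `c1ccc(-[c:1]2cc[c:7]([O:5][CH2:6][CH:3]=[CH2:4])[cH:10][cH:2]2)nc1>>C1=C[C:1](c2ccccn2)=[CH:2][C@H:10]([CH2:4][CH:3]=[CH2:6])[C:7]1=[O:5]`.

As drawn, from left to right, this step is a Claisen-type [3,3]-sigmatropic rearrangement of an allyl vinyl or allyl aryl ether, sulfide or amine.

Take the structures slowly, from the left. O5 sits on C7 of a benzene ring and carries the allyl chain of C6, C3 and C4, with a double bond between C3 and C4. C10 is the ring carbon next to C7, and C2 is the ring carbon next to C10. C1, across the ring from C7, bears a pyridine ring through the carbon beside its nitrogen. On the right, C10 bears a hydrogen and the allyl chain, now joined through C4, and O5 is a carbonyl oxygen on C7. The carbon ring stays six-membered.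

So C10-C4 forms and O5-C6 breaks in the same step. C7-O5 rises to a double bond, C6-C3 rises to a double bond and C3-C4 drops to a single bond. At the saddle point of this path, six of the labelled atoms form a ring, and they lie roughly as in the boat form of cyclohexane, not as in its chair form.

Now follow the forecaster's reasoning. The forecaster reasoned that losing the aromatic ring would be the main cost, and that the boat arrangement would add an eclipsing penalty on top. From those two costs it arrived at its figure for the barrier. For the geometry, the forecaster pictured a loose and fairly synchronous transition state. The forecaster expected O5-C6 to be stretched well past its normal length and C10-C4 to be still long. The forecaster assumed that the boat would push the termini closer, so the forming bond should be a bit shorter than in a chair. The forecaster judged that bond breaking and bond making would be comparable in progress, and that the ring would be only partly dearomatized. The forecaster concluded that the transition state would lie centrally along the path.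

Now for the calculation, and one convention for what comes: energies are given in electronic energy at PBE0-D3(BJ)/def2-TZVP//B3LYP-D3(BJ)/def2-SVP in the gas phase and a barrier is counted from the reactant at its lowest located minimum, unless something else is named. For this step the calculation gives a 39.8 kcal/mol barrier at PBE0-D3(BJ)/def2-TZVP//B3LYP-D3(BJ)/def2-SVP in the gas phase, in electronic energy, above the reactant at its lowest located minimum. The blind forecast of 38.0 kcal/mol for the barrier in electronic energy above the reactant at its lowest located minimum at PBE0-D3(BJ)/def2-TZVP//B3LYP-D3(BJ)/def2-SVP in the gas phase came out 1.8 kcal/mol too low, which counts as a hit. The step as a whole comes with a reaction energy of 9.7 kcal/mol at PBE0-D3(BJ)/def2-TZVP//B3LYP-D3(BJ)/def2-SVP in the gas phase, in electronic energy, between the reactant and the product, each at its lowest located minimum.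

Next, the geometry, taking the breaking bond to begin with. The path opens with O5-C6 at 1.42 Å at the reactant end of the path, and the saddle point has O5-C6 at 2.23 Å at the transition state. The forecast of 1.95 Å for O5-C6 came out 0.28 Å too short. The new bond closes the path as C10-C4 at 1.57 Å at the product end of the path, and the optimised saddle point has C10-C4 at 2.28 Å at the transition state. The forecast of 2.20 Å for C10-C4 came out 0.08 Å too short, which counts as a hit.

Lengths tell only part of the story, so we turn to electrons; the bond orders are of Wiberg's kind, in the IAO basis and the charges are IAO charges, at B3LYP-D3(BJ)/def2-SVP. The saddle point carries C10-C4 with a bond order of 0.33 at the transition state and O5-C6 with a bond order of 0.23. Beside these stand C7-O5 with a bond order of 1.49, C6-C3 with a bond order of 1.54 and C3-C4 with a bond order of 1.42. On the carbon ring, the saddle point has C10-C7 with a bond order of 1.16, C10-C2 with a bond order of 1.31 and C2-C1 with a bond order of 1.48.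

The two atoms of the breaking bond open with -0.33 e on O5 at the reactant end of the path and -0.04 e on C6. At the saddle point they hold -0.46 e on O5 at the transition state and -0.16 e on C6.

How far has each bond come? C10-C4 has covered 35% of the way to its product bond order, and O5-C6 has covered 76% of the way to its product bond order. O5-C6 is further along than C10-C4 at the transition state. Bond breaking thus leads bond making by more than the forecaster expected when it guessed comparable, fairly synchronous progress. Along the path O5-C6 changes before C10-C4. The two forming and breaking bonds have made 55% of their change in bond order on average at the transition state. The path has a single stage.

On the question of position, the blind forecast that the transition state would be central holds: the saddle point is central.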